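Notes to self. On a first look at `COc1cccc([C:8]2=[CH:1][CH2:10][CH:7]=[CH:4][CH2:5]2)c1>>COc1cccc(-[c:8]2[cH:1][cH:10][cH:7][cH:4][cH:5]2)c1.[H][H]` the forecaster thought of C10 and C5 as the two saturated ring carbons across from each other. As drawn, from left to right, this step is a loss of dihydrogen from a cyclohexa-1,4-diene to an arene.

Reading the drawing: the reactant's diene ring has six atoms and bears a methoxyphenyl group. That group stands on C8. C1-C8 and C4-C7 are the two ring double bonds as drawn. H10 sits on C10, H5 sits on C5, and C5 is joined to both C8 and C4. The bonds that must change are plain enough: H10-C10 and C5-H5 break, and H10-H5 forms between the two departing hydrogens.

The forecaster pictured both hydrogens leaving in one concerted move. It reasoned that the stabilisation of the new ring would be only partly developed at the top of the path, while H10-C10 and C5-H5 would already be weakened and H10-H5 would still lack its full strength. The forecaster expected a small lowering from the aryl group on C8 and its methoxy group, since it judged them remote from the breaking bonds, mistakenly in the aryl group's case, as C8 is joined directly to C5. The forecaster concluded that the cost of the stretched bonds would set the barrier. For the geometry the forecaster pictured a roughly symmetric structure. It expected H10-C10 to be clearly stretched, and it expected H10-H5 to stay somewhat above the free molecule's length. It reasoned that bond breaking and bond making would be balanced, and that the transition state would be central.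

Now the calculation. The saddle point carries a single imaginary frequency of 1456i cm-1. The path has a single stage.

Energies next. What follows is electronic energy at ωB97M-V/def2-TZVP on geometries from B3LYP-D3(BJ)/def2-SVP in the gas phase wherever nothing else is named, with each barrier counted from the minimum at the reactant end of the path. Comparing the two ends of the path, the calculation has a reaction energy in electronic energy between the minima at the two ends of the path at ωB97M-V/def2-TZVP//B3LYP-D3(BJ)/def2-SVP in the gas phase that comes to -0.7 kcal/mol. The climb is the next question. On the geometries optimised at B3LYP-D3(BJ)/def2-SVP, the saddle point's and those of the minima on both sides, the barrier in electronic energy above the minimum at the reactant end of the path in the gas phase comes to 46.2 kcal/mol at B3LYP-D3(BJ)/def2-SVP, 45.8 kcal/mol at PBE0-D3(BJ)/def2-TZVP, 51.0 kcal/mol at ωB97X-D/6-311+G(d,p), 51.0 kcal/mol at ωB97X-D/def2-TZVP and 49.3 kcal/mol at ωB97M-V/def2-TZVP. The blind forecast of 43.0 kcal/mol for the barrier in electronic energy above the minimum at the reactant end of the path at ωB97M-V/def2-TZVP//B3LYP-D3(BJ)/def2-SVP in the gas phase was 6.3 kcal/mol too low.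

Continuum solvent comes after that. Going from the gas phase to the SMD (solvation model based on density) continuum model of acetonitrile at B3LYP-D3(BJ)/def2-SVP, in electronic energy, moves the barrier, counted from the reactant at its lowest located minimum, by 0.0 kcal/mol, which counts as about the same. For the other solvent, going from the gas phase to the SMD (solvation model based on density) continuum model of toluene at B3LYP-D3(BJ)/def2-SVP, in electronic energy, moves the barrier, counted from the reactant at its lowest located minimum, by 0.2 kcal/mol, which counts as about the same.

On to the geometry, starting with the bond that forms. The path closes with H10-H5 at 0.76 Å at the product end of the path. The optimised structure has H10-H5 at 1.03 Å at the transition state. The forecast of 0.96 Å for H10-H5 was 0.07 Å too short, which counts as a hit.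

Then the breaking side. The reactant structure has H10-C10 at 1.11 Å at the reactant end of the path. The computed saddle structure has H10-C10 at 1.50 Å at the transition state. The forecast of 1.45 Å for H10-C10 was 0.05 Å too short, which counts as a hit. For the other breaking bond the calculation has C5-H5 at 1.11 Å at the reactant end of the path, then C5-H5 at 1.50 Å at the transition state. Along the path H10-C10 and C5-H5 change together.

How far have the bonds come? A note on the scheme goes here: the charges are IAO charges and the bond orders are of Wiberg's kind, in the IAO basis, at B3LYP-D3(BJ)/def2-SVP. The three bonds in play carry a bond order of 0.42 for H10-H5 at the transition state, a bond order of 0.46 for H10-C10 and a bond order of 0.47 for C5-H5. The two drawn double bonds of the ring show a bond order of 1.63 for C1-C8 and a bond order of 1.70 for C4-C7.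

Now the charges on the departing pair and their carbons. H10 carries 0.14 e on H10 at the reactant end of the path and then 0.03 e on H10 at the transition state. Its carbon has -0.24 e on C10 at the reactant end of the path and then -0.15 e on C10 at the transition state.

The motion at the saddle point is worth a line too. Of the stretching of the three forming and breaking bonds in the imaginary mode, H10-H5 makes up 48%.

Last, the progress figures. H10-C10 has made 51% of its change in bond order at the transition state, and C5-H5 has made 50% of its change in bond order. H10-H5 has made 42% of its change in bond order. The three forming and breaking bonds have made 47% of their change in bond order on average. The blind forecast that the transition state would be central holds: the transition state is central.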